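Let us begin with what the drawing gives us. We have two molecules on the board, `O=[C:6]1[CH2:1][C@H:8](c2c(F)c(F)c(F)c(F)c2F)[O:7]1` and `O=[C:6]1[CH2:1][C@H:8](c2ccc(Br)cc2)[O:7]1`. Each holds a four-membered ring with one oxygen in it and a carbonyl group. Walking round the ring, C6 is the carbonyl carbon, C1 is a methylene, C8 carries one hydrogen and the aryl group, and O7 closes back onto C6. The one thing we change is that aryl group on C8: pentafluorophenyl in one member, 4-bromophenyl in the other. The group we vary sits directly on an atom that loses a bond. The whole step, written for the pentafluorophenyl member, is `O=[C:6]1[CH2:1][C@H:8](c2c(F)c(F)c(F)c(F)c2F)[O:7]1>>O=[C:6]=[O:7].Fc1c(F)c(F)c([CH:8]=[CH2:1])c(F)c1F`. Both C1-C6 and C8-O7 break, leaving carbon dioxide and an alkene that carries the aryl group.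

What can we say before any number? The forecaster pictured C8-O7 stretching ahead of C1-C6, with a partial positive charge on C8. It reasoned that an aryl group feeding electron density into that centre would ease the step. The forecaster argued that five fluorines would pull density out of their ring and leave it a poor donor. The forecaster judged the 4-bromophenyl ring to be only mildly withdrawing. The forecaster expected the 4-bromophenyl member to have the lower barrier. The forecaster reasoned that a charge short of a full cation would limit the gap between the members.

The level is ωB97M-V/def2-TZVP//B3LYP-D3(BJ)/def2-SVP in the gas phase and the energies are given in electronic energy, unless something else is named; a barrier is counted from the reactant at its lowest located minimum. As to the order of the two members, the blind forecast that the 4-bromophenyl member would have the lower barrier holds: the barrier in electronic energy above the reactant at its lowest located minimum at ωB97M-V/def2-TZVP//B3LYP-D3(BJ)/def2-SVP in the gas phase for the 4-bromophenyl member, 39.2 kcal/mol, is lower than that for the pentafluorophenyl member, 41.4 kcal/mol. The blind forecast of 4.0 kcal/mol for the gap by which the 4-bromophenyl member would lie below the other, both barriers taken in electronic energy above the reactant at its lowest located minimum at ωB97M-V/def2-TZVP//B3LYP-D3(BJ)/def2-SVP in the gas phase, came out 1.8 kcal/mol too large, which counts as a hit. The barrier in electronic energy above the reactant at its lowest located minimum at ωB97M-V/def2-TZVP//B3LYP-D3(BJ)/def2-SVP in the gas phase of the pentafluorophenyl member lies 2.2 kcal/mol above that of the 4-bromophenyl member.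

Now we look inside each transition state, starting with the two breaking bonds: C8-O7 at the carbon that carries the aryl group, and C1-C6 at the carbonyl carbon. By bond order is meant the Wiberg bond order in the IAO basis, by charge the IAO charge, at B3LYP-D3(BJ)/def2-SVP. Taking the pentafluorophenyl member, at the transition state of the pentafluorophenyl member, C1-C6 is less advanced than C8-O7. Turning to the 4-bromophenyl member, at the transition state of the 4-bromophenyl member, C1-C6 is less advanced than C8-O7. Where do these saddle points sit along the path? The transition state is central in both members. We set the two members side by side, bond by bond and atom by atom, and the two members are about the same in the mean share of their change in bond order that the two breaking bonds have made, the charge on C1, the charge on C8, the charge on O7, the charge on C6 and the synchronicity, all at the transition state.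

Where does the step end? The reaction energy in electronic energy between the separate, relaxed molecules of the two sides at ωB97M-V/def2-TZVP//B3LYP-D3(BJ)/def2-SVP in the gas phase for the pentafluorophenyl member, -11.4 kcal/mol, is lower than that for the 4-bromophenyl member, -10.0 kcal/mol.

One last look, this time at the level of the geometries themselves: the barrier in electronic energy above the reactant at its lowest located minimum at B3LYP-D3(BJ)/def2-SVP in the gas phase for the 4-bromophenyl member, 32.0 kcal/mol, is lower than that for the pentafluorophenyl member, 34.1 kcal/mol.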